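The forecaster had the two drawn molecules, the bonds that change, the exo and s-cis shape of the saddle point, and the method to be used. It had no energy, no length and no bond order from any calculation.

The drawing is quickly read. The whole reaction is `CO/[CH:7]=[CH:5]/[CH:3]=[CH2:6].NC(=O)[CH:2]=[CH2:8]>>CO[C@H:7]1[CH:5]=[CH:3][CH2:6][CH2:8][C@@H:2]1C(N)=O`, and partner A is `[CH2:6]=[CH:3]/[CH:5]=[CH:7]/OC`, which bears C3, C5, C6 and C7, and partner B is `[CH2:8]=[CH:2]C(N)=O`, which bears C2 and C8. Partner A is a four-carbon diene chain with a methoxy group on C7 and a plain methylene end at C6. Partner B is an alkene with a primary amide group on C2 and a plain methylene end at C8. C6-C8 forms and C7-C2 forms, so a six-membered carbon ring closes. In the product the methoxy group and the amide group stand on neighbouring ring carbons. C3-C5 rises to a double bond. C6-C3 drops to a single bond, C5-C7 drops to a single bond, and C8-C2 drops to a single bond.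

The forecaster reasoned that the methoxy group pushes electrons into the diene and makes the distant end C6 its most reactive carbon. It reasoned likewise that the amide group pulls electrons out of the alkene and makes the unsubstituted C8 the most receptive carbon there. The bond between those two ends was therefore expected to be the shorter of the two new bonds at the saddle point. The bond between the two substituted carbons was expected to be clearly longer. For the barrier, the forecaster thought that the pairing of a pushing group with a pulling group should make the climb easier than for unsubstituted partners. It also expected a small extra cost from the exo arrangement and no help from any solvent. The forecaster judged that long forming bonds and only partly bent partners should put the saddle point near the reactant side.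

Now to the optimised saddle point, where the reacting atoms form a ring of six. The bond between the two methylene ends comes out as C6-C8 measuring 2.04 Å at the transition state. The forecast of 2.10 Å for C6-C8 is 0.06 Å longer than the calculated value and counts as a hit. The other new bond, between the carbons that carry the methoxy and amide groups, appears as C7-C2 measuring 2.49 Å. For this second distance, the forecast of 2.42 Å for C7-C2 is 0.07 Å shorter than the calculated value and counts as a hit.

How far has the bonding come at that point? A word on definitions is needed here: bond orders are Wiberg bond orders in the IAO basis and charges are IAO charges, at B3LYP-D3(BJ)/def2-SVP. By that yardstick C6-C8 stands at 47% of its change in bond order at the transition state, and C7-C2 stands at 24% of its change in bond order. Over both, the two forming bonds have made 36% of their change in bond order on average. On where the saddle point lies along the path, the blind forecast that the transition state would be early holds: this is an early transition state.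

The electrons shift between the molecules as well: partner A has given up 0.12 e of charge at the transition state, and partner B has taken up 0.12 e of charge at the transition state.

What remains is the height of the climb. As to conventions, the level is ωB97M-V/def2-TZVP//B3LYP-D3(BJ)/def2-SVP in the gas phase and the energies are given in electronic energy, unless something else is named; a barrier is counted from the separated molecules. The geometry method on its own yields a barrier in electronic energy above the separated molecules at B3LYP-D3(BJ)/def2-SVP in the gas phase that comes to 9.4 kcal/mol. The refined single-point energy leads to a barrier in electronic energy above the separated molecules at ωB97M-V/def2-TZVP//B3LYP-D3(BJ)/def2-SVP in the gas phase that comes to 16.6 kcal/mol. The blind forecast of 18.0 kcal/mol for the barrier in electronic energy above the separated molecules at ωB97M-V/def2-TZVP//B3LYP-D3(BJ)/def2-SVP in the gas phase lies 1.4 kcal/mol over the calculated value and counts as a hit.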